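We begin with what stands on the board: `c1cc(COc2c3c([C@@H](CC3)NC[C:6]#[CH:1])ccc2)cc2c1cccc2.[N-:9]=[N+:4]=[N:2]c1ccc(OC)cc1>>c1cc(ccc1OC)-[n:2]1[cH:1][c:6](CN[C@H]2c3c(CC2)c(ccc3)OCc2ccc3ccccc3c2)[n:9][n:4]1`. On the left, the substrate ends in an alkyne. C1 is the terminal carbon with its hydrogen, and C6 is the inner carbon, joined to a methylene group on the amine nitrogen. That nitrogen is bonded to the five-membered ring of an indane, and the benzene ring of the indane bears a naphthylmethyl ether. The anisyl azide carries a chain of three nitrogens: N2 on the ring, N4 in the middle with a formal positive charge, N9 at the tip with a formal negative charge. Reading across the arrow, C1-N2 forms and C6-N9 forms.

The drawing shows a cycloaddition of an azide to a terminal alkyne that gives the 1,4-triazole.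

Let us hear the forecast before we touch any figure. The forecaster saw the structures, the changing bonds, the method and the questions, but no number. The forecaster judged the alkyne to be unactivated, and it reasoned that the frontier orbital gaps would stay large. The forecaster expected the cost to come chiefly from bending the azide and the alkyne toward their product shapes. It expected the anisyl group to give little rate gain. The forecaster reasoned that contact between the partners should add some height to the barrier. It argued that the naphthylmethyl ether and indane surfaces could bind the anisyl azide well. The forecaster thought part of that contact might be lost with the azide set over the alkyne. At the transition state the forecaster expected N9 to carry much of the nucleophilic character, mistaking it for the nucleophilic end, which in an azide is the substituted nitrogen, N2; from this it reasoned that C6-N9 should be the shorter bond. Making the same mistake, the forecaster argued that N2 would be less nucleophilic, since its lone pair would be delocalised and the aryl group would burden it; it expected C1-N2 to be the longer bond.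

Now we turn to the calculation.

Both geometries and energies come from OrbMol v2, which is a neural network potential. The potential aims to copy ωB97M-V with def2-TZVPD. Energies and geometries both include a correction from a small network trained on related steps at the potential's target DFT level. The scale is gas-phase electronic energy, from the two partners' complex.

How high is the barrier? The calculation returns an activation barrier of 24.5 kcal/mol. The blind forecast of 22.0 kcal/mol for the barrier came out 2.5 kcal/mol too low. Beside it on the board we write a -72.3 kcal/mol reaction energy, from the first minimum to the last. One arrangement and conformer of the partners was followed, and a lower one is not ruled out.

What does the saddle point look like? GFN2-xTB supplied both the charges and the Wiberg bond orders. For the two new bonds we read a bond order of 0.24 for C1-N2 at the saddle and a bond order of 0.27 for C6-N9. The old alkyne unit comes with a bond order of 2.58 for C1-C6. Along the azide chain we note a bond order of 1.44 for N2-N4 and a bond order of 2.06 for N4-N9.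

Now the lengths. As a yardstick, the product has a C1-N2 distance of 1.35 Å in the path's last minimum and C6-N9 measuring 1.36 Å at the product end. The optimised saddle point has C1-N2 measuring 2.14 Å. The guess of 2.25 Å for C1-N2 came out 0.11 Å too long. At the inner alkyne carbon we read C6-N9 measuring 2.14 Å at the saddle. The guess of 2.08 Å for C6-N9 ended up 0.06 Å too short.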